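On the left of `COC(=O)[N-:6][N+:5](C)=[CH2:1].Brc1ccc([C:3]#[CH:7])cc1>>COC(=O)[N:6]1[N:5](C)[CH2:1][C:3](c2ccc(Br)cc2)=[CH:7]1` stand two molecules, and on the right stands one. The step drawn here, read from left to right, is a 1,3-dipolar cycloaddition of an azomethine imine to an alkyne.

The azomethine imine `COC(=O)[N-:6][N+:5](C)=[CH2:1]` is a chain of three atoms, C1, N5 and N6, with a formal positive charge on N5 and a formal negative charge on N6. C1 is a methylene end, doubly bonded to N5. N5 bears a methyl group. N6 bears a methoxycarbonyl group, whose carbonyl carbon stands directly next to the negatively charged nitrogen. The alkyne `Brc1ccc([C:3]#[CH:7])cc1` is terminal: C7 carries a hydrogen, and C3 carries a phenyl ring with a bromine atom para to the triple bond. The two ends of the alkyne differ, as do the two ends of the azomethine imine, and two ways of joining them can be drawn. C1-C3 forms as a new bond, linking the methylene end to the aryl-bearing alkyne carbon. The other new bond is N6-C7, which links the nitrogen bearing the methoxycarbonyl group to the terminal alkyne carbon. C1-N5 drops to a single bond, and C3-C7 drops from a triple to a double bond. The product `COC(=O)[N:6]1[N:5](C)[CH2:1][C:3](c2ccc(Br)cc2)=[CH:7]1` is one neutral molecule: the formal charges on N5 and N6 are gone, and N6, N5, C1, C3 and C7 make up a five-membered ring.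

The class is one in which two molecules become one; geometries, harmonic frequencies and energies are all computed at B3LYP-D3(BJ)/def2-SVP in the gas phase; both reaction energies are differences between the separate, relaxed molecules of the two sides, product side less reactant side. This step has an electronic reaction energy of -69.9 kcal/mol; with zero-point energy it stands at -65.5 kcal/mol: a correction of +4.4 kcal/mol. Every vibration keeps some energy even at absolute zero, its zero-point energy; two molecules end as one, so free motion has turned into further vibrations, and the product side holds more zero-point energy. Over all 22,029 computed steps in which two molecules become one, whatever their class, none larger than 28 non-hydrogen atoms, +4.5 kcal/mol is the median correction, and from +3.4 kcal/mol to +5.6 kcal/mol lie four in five; for a similar step of a class not counted here: add 4.5 kcal/mol to its electronic reaction energy; margin 1.1 kcal/mol. That margin comes from the classes counted, most of them cycloadditions, and holds less often outside them. The 137 steps counted for this class have their median correction at +4.4 kcal/mol, and four in five of the corrections lie between +4.0 kcal/mol and +4.7 kcal/mol; this step lies inside that range. The class's rule gives a further step's reaction energy with zero-point energy as its electronic reaction energy plus 4.4 kcal/mol, give or take 0.4 kcal/mol, as far as that range reaches from the median; it is the correction's spread that the margin measures: how accurate the reaction energy is at this level is another matter. The coarser rule, worked on this step, gives -65.4 kcal/mol where the calculation has -65.5 kcal/mol: 0.1 kcal/mol apart, inside the coarser rule's margin of 1.1 kcal/mol. The class's rule on this step: -69.9 kcal/mol plus 4.4 kcal/mol gives -65.5 kcal/mol, which is the computed value to the tenth; on this step the class's rule is the closer of the two.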